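The bonds to watch in this step run between a ketone carbon and an iron centre: `COc1ccc(-n2cnc3cc([C:9](CBr)=[O:4])ccc32)cc1.[FeH2:1]<-1<-2(<-[P:6](CC[NH:7]2CC[P:3]1(C)C)(C)C)<-[C-]#[O+]>>COc1ccc(-n2cnc3cc([C@H:9](CBr)[O-:4])ccc32)cc1.[FeH+:1]<-1<-2(<-[NH:7](CC[P:3]2(C)C)CC[P:6]1(C)C)<-[C-]#[O+]`

As drawn, C9-H1a forms while Fe1-H1a breaks. What happens here is a hydride transfer from iron to a carbonyl carbon, which gives an ion pair. Take the organic partner first; it is our home ground. It is a bromomethyl ketone: C9 carries O4, a bromomethyl group and a benzimidazole, joined through the benzo ring. A para-methoxyphenyl group sits on a nitrogen of the five-membered ring. The bromine stays on its carbon in both drawings, and the aromatic rings stay untouched. The origin of structures and energies is a neural network potential named OrbMol v2.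

Now the metal. In the starting complex Fe1 bears carbon monoxide and an amine pincer with two dimethylphosphino arms. Fe1 also holds H1b and H1a as hydrides, and N7 carries H7. Ethane bridges tie N7 to P3 and to P6, giving five-membered rings with Fe1. In the end drawing, C9 carries the former H1a and is a defined stereocentre, O4 bears a negative charge, and Fe1 bears a positive one. H1b stays on Fe1 in both drawings.

The drawing leaves several things open. Does O4 come anywhere near H7 on the way? How far has H1a got between Fe1 and C9 at the top? Does H1a lose all contact with Fe1 by the finish? Does H7 leave N7 along with it? Which spin state do we work in? How tall is the barrier, and which end lies lower?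

All three points were computed with paired spins, as a singlet. Now walk the path, beginning at the outset. At the start the two drawn molecules form a single complex. Bond lengths at the start and the end are left out, as too few were checked.

On to the transfer itself. C9-H1a stands at 1.68 Å at the top, and Fe1-H1a is 1.65 Å at the top. The atoms of the amine and the ketone come next. O4···H7 measures 2.16 Å at the top, and at the top N7-H7 is 1.02 Å. The carbonyl and the remaining hydride add to the picture. O4-C9 is 1.24 Å at the top, and Fe1-H1b is 1.54 Å at the top. The pincer's grip on iron completes it. Fe1-N7 is 2.07 Å at the top, and Fe1-P3 is 2.17 Å at the top. At the top Fe1-P6 measures 2.19 Å.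

Then comes the finish, with C9 now holding its new hydrogen. At the end H1a still bridges to Fe1, though no bond is drawn. H7 stays on N7, and at the end it holds O4 in an ion pair, and its own move was not followed.

That leaves the energy ledger. OrbMol v2 aims to copy ωB97M-V/def2-TZVPD, and a small network taught at this level on similar steps corrected its electronic energies. The electronic energies contain no zero-point energy, while a hydrogen moves in this step. Gas-phase electronic energy is meant, measured from the first minimum. The step has to clear a 6.7 kcal/mol barrier. A single conformer and arrangement of the partners was followed, and a lower one may exist. End minus start is 0.4 kcal/mol, too little to call one the lower.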